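Which groups sit on the reacting atoms? The drawing settles that much: `c1(Oc2ccc(OC[C@H]3CCC[N:2]3CCC(O)=O)cc2)ccc(cc1)Cl.[CH3:7][Cl:6]>>O=C(O)CC[N@+:2]1([CH3:7])CCC[C@@H]1COc1ccc(Oc2ccc(Cl)cc2)cc1.[Cl-:6]`. On the left, N2 is bonded to three carbons: a chain that ends in a carboxylic acid group, and two ring carbons, one of which carries an ether arm with two aryl rings. C7 carries three hydrogens and Cl6. On the right, N2 bears four carbons and a formal positive charge, and Cl6 stands alone as chloride. Which bonds have to change? N2-C7 forms and C7-Cl6 breaks.

As drawn, the step is a displacement of halide from an alkyl halide by a tertiary amine.

What might one expect from these structures? The forecaster reasoned that two neutral partners must build up a separated ion pair at the saddle point. The forecaster thought the alkyl groups on N2 would help to carry positive charge. The forecaster argued that the acid hydrogen could fold back toward the leaving chloride and lower the barrier. The large aryl ether part was thought to add a little attraction of its own. The barrier should then lie below that of a simple trialkylamine. The forecaster pictured a late saddle point with C7-Cl6 substantially stretched and N2-C7 fairly short.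

That is all conjecture, so what has to be known first? How far apart are the reacting atoms? The optimised structure has 1.93 Å for N2-C7 and 2.33 Å for C7-Cl6 at the saddle. Two yardsticks are needed beside those lengths: C7-Cl6 measuring 1.79 Å at the start of the path and N2-C7 measuring 1.49 Å at the path's product end. The blind guess of 1.97 Å for N2-C7 at the transition state is 0.04 Å longer than the calculated value. Turning to the bond that breaks, the guess of 2.40 Å for C7-Cl6 is 0.07 Å longer than the calculated value.

Does the chlorine stand opposite the nitrogen? The geometry has N2-C7-Cl6 at 179° in the transition state.

A length alone leaves open how far a bond has changed, and a second measure is needed. GFN2-xTB provided charges and Wiberg bond orders. The calculation assigns N2-C7 with a bond order of 0.42 at the saddle, beside C7-Cl6 with a bond order of 0.50.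

Which partner gives electrons? The substrate has given up charge at the saddle point, and the chloromethane has taken up charge at the saddle point.

One question remains: how high is the step? The neural network potential OrbMol v2 provided energies and coordinates. The scale is gas-phase electronic energy, from the separate molecules, unless said otherwise. The calculation gives the step a barrier that comes to 25.8 kcal/mol. The blind guess of 20.0 kcal/mol for the barrier lies 5.8 kcal/mol under the calculated value. The path began from one initial conformer. The potential stands in for ωB97M-V/def2-TZVPD.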